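Student: How do I judge how high the barrier of this oxygen swap is, and which of the bonds to the methoxy oxygen has changed further at the saddle point?

Let us set the problem properly. The reaction is `C[O:6][C:1](C)(C)[NH:2][OH:5]>>C[O:6][NH:2][C:1](C)(C)[OH:5]`. How high is the barrier, and which of the two bonds to the methoxy oxygen, C1-O6 or N2-O6, has made the greater share of its change at the transition state? On the convention: barriers are counted from the reactant as the data set optimised it on its own; unless something else is named they are given in electronic energy, in the gas phase, at B3LYP-D3/TZVP. The energies are the RGD1 data set's own, at B3LYP-D3/TZVP; the set assigned the saddle point to this reaction with a trained classifier and reports no path followed from it at a DFT level; bond orders and charges are ours, at B3LYP-D3(BJ)/def2-SVP on the data set's geometries.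

Now the solution, beginning with the drawn structures. In the reactant, C1 carries two methyl groups, the methoxy oxygen O6 and the nitrogen N2, and N2 carries the hydroxyl oxygen O5. In the product the two oxygens have changed places: O5 sits on C1 and O6 sits on N2. So C1-O6 breaks and N2-O5 breaks, while N2-O6 forms and C1-O5 forms. The bond between C1 and N2 is there on both sides. The reacting atoms C1, O5, N2 and O6 make up a ring of four atoms at the transition state.

What would one say from the structures alone? A forecaster reasoned that both oxygens would have to bridge carbon and nitrogen in one tight four-centre arrangement with poor overlap. It reasoned that the methyl groups and the lone pairs could support some positive charge on carbon, but that the nitrogen would have no such help. The forecaster judged that reactant and product should be close in stability, so that no driving force would ease the climb. For the hydroxyl oxygen it expected a long, partial bond to carbon, and it expected the bond to nitrogen to be stretched but shorter than the one to carbon.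

How high is the climb? The calculation gives a barrier of 68.8 kcal/mol in electronic energy at B3LYP-D3/TZVP in the gas phase (above the reactant as the data set optimised it on its own). On the barrier: the blind forecast of 52.0 kcal/mol for the barrier in electronic energy at B3LYP-D3/TZVP in the gas phase (above the reactant as the data set optimised it on its own) was 16.8 kcal/mol too low. Between the two sides the calculation gives a reaction energy of -0.9 kcal/mol in electronic energy at B3LYP-D3/TZVP in the gas phase (between the molecules of the two sides, each as the data set optimised it on its own). For the way back it gives a 69.8 kcal/mol reverse barrier in electronic energy at B3LYP-D3/TZVP in the gas phase (above the product as the data set optimised it on its own).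

Where do the four atoms stand at the saddle point? The calculated geometry has 1.96 Å for N2-O6 and 1.99 Å for C1-O5 and 1.93 Å for N2-O5 and 1.99 Å for C1-O6 at the transition state. On the bond from the hydroxyl oxygen to carbon: the forecast of 1.95 Å for C1-O5 was 0.04 Å too short, which counts as a hit. On the bond from that oxygen to nitrogen: the forecast of 1.85 Å for N2-O5 was 0.08 Å too short, which counts as a hit.

How far has each bond come? That needs bond orders, and a word on what they are: charges are IAO charges and bond orders are Wiberg bond orders in the IAO basis, at B3LYP-D3(BJ)/def2-SVP on the data set's geometries. For the methoxy oxygen the calculation gives a C1-O6 bond order of 0.30 at the transition state and an N2-O6 bond order of 0.39. Set against the bond orders on the two sides, C1-O6 has made 69% of its change in bond order, and N2-O6 has made 39% of its change in bond order. That decides the second question: at the transition state, N2-O6 is less advanced than C1-O6. For the hydroxyl oxygen, N2-O5 has made 58% of its change in bond order at the transition state, and C1-O5 has made 31% of its change in bond order. Over the whole ring, on average the four forming and breaking bonds stand at 49% of their change in bond order.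

Answer: a barrier of 68.8 kcal/mol in electronic energy at B3LYP-D3/TZVP in the gas phase (above the reactant as the data set optimised it on its own); C1-O6 further along than N2-O6 at the transition state.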